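Notes to self, on `C/[N:6]=[CH:9]/[CH:2]=[CH:3]\[O:7][Si:5](C)(C)c1ccoc1>>C[N:6](/[CH:9]=[CH:2]\[CH:3]=[O:7])[Si:5](C)(C)c1ccoc1`: N6-Si5 forms and O7-Si5 breaks. The step drawn here, read from left to right, is a 1,5-shift of a silyl group from oxygen to nitrogen.

The reactant is an open chain with five atoms between the methyl group on nitrogen and the silicon: N6, C9, C2, C3, O7. N6 carries the methyl group and a double bond to C9, which makes it an imine nitrogen. C9 bears one hydrogen and a single bond to C2. C2 and C3 each bear one hydrogen and share a double bond. C3 holds O7 by a single bond, and the second bond of O7 goes to Si5, giving a silyl enol ether at that end of the chain. Si5 carries two methyl groups and a furan ring, attached through a ring carbon that is not next to the ring oxygen. None of these three groups on silicon is touched in this step. As drawn, the imine double bond has the methyl group and C2 trans to each other, and C9 and O7 stand cis across the C2-C3 double bond.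

The bonding along the chain changes too: C9-C2 rises to a double bond, C3-O7 rises to a double bond, N6-C9 drops to a single bond, and C2-C3 drops to a single bond.

New in the product: N6 bears three single bonds, to the methyl group, C9 and Si5, and O7 is now the carbonyl oxygen of an aldehyde at C3. N6 and C3 stand cis across the new C9-C2 double bond as drawn.

Counted from the reactant at its lowest located minimum: electronic energies, gas phase, geometries from B3LYP-D3(BJ)/def2-SVP throughout. -0.9 kcal/mol: by so much this step's barrier moves from M06-2X/def2-TZVP, 8.5 kcal/mol, to ωB97M-V/def2-TZVP, 7.6 kcal/mol. In its class, 49 steps computed alike, the same change comes to -1.2 kcal/mol in the median and to between -1.9 kcal/mol and -0.6 kcal/mol in eight of ten: this step lies inside that span. The barrier at M06-2X/def2-TZVP with the class's median added came within 0.7 kcal/mol of the barrier at ωB97M-V/def2-TZVP in eight of ten or more of these steps: allow for as much on a next step of the class. For this step the sum is 7.3 kcal/mol and the barrier at ωB97M-V/def2-TZVP 7.6 kcal/mol: 0.3 kcal/mol apart, within the allowance; taken as it is, the barrier at M06-2X/def2-TZVP misses that at ωB97M-V/def2-TZVP by 0.9 kcal/mol; this step is itself among the 49 steps counted.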